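`CC(C)/[CH:2]=[S+:9]/[O-:3].Fc1ccccc1[CH:1]=[CH2:7]>>CC(C)[C@@H:2]1[S:9][O:3][C@@H:1](c2ccccc2F)[CH2:7]1`

`CC(C)/[CH:2]=[S+:9]/[O-:3].C1CC([CH:1]=[CH2:7])C1>>CC(C)[C@@H:2]1[S:9][O:3][C@@H:1](C2CCC2)[CH2:7]1`

The two reactions drawn here belong to one class: read from left to right, each is a 1,3-dipolar cycloaddition of a sulfine (a thiocarbonyl oxide) to an alkene.

The single change between the two structures is the group on C1 of the alkene: the 2-fluorophenyl member carries a 2-fluorophenyl group there, and the cyclobutyl member carries a cyclobutyl group. The 2-fluorophenyl group is a benzene ring with fluorine on the ring carbon next to the one joined to C1; the cyclobutyl group is a saturated ring of four carbons, joined to C1 through one of them. The sulfine is the same molecule in both members. Its C2 bears one hydrogen and an isopropyl group and is double-bonded to S9, which carries a formal positive charge; S9 is also bonded to O3, which carries a formal negative charge. In the alkene, C1 is double-bonded to C7, a methylene end. Two bonds form in each member: C2-C7 joins the sulfine carbon to the methylene end, and O3-C1 joins the sulfine oxygen to the substituted alkene carbon. C2-S9 drops to a single bond, and C7-C1 drops to a single bond. The changed group thus sits directly on an atom that gains a bond. Each product is a neutral ring of five atoms, C2, S9, O3, C1 and C7, with the isopropyl group on C2 and the varied group on C1.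

One set of geometries, from the gas phase, serves both media; the numbers compared are electronic energies at B3LYP-D3(BJ)/def2-SVP; either member's barrier starts from the separated molecules; gaps of 1.0 kcal/mol or less are left uncalled. The members are compared by their exo transition states, and the endo ones are left out. For the 2-fluorophenyl member the barrier in the gas phase is 5.4 kcal/mol, for the cyclobutyl member it is 7.3 kcal/mol, a gap of 1.9 kcal/mol with the 2-fluorophenyl member as the lower. In a conductor-like polarizable continuum model of acetonitrile one finds a barrier of 7.1 kcal/mol for the 2-fluorophenyl member and of 9.1 kcal/mol for the cyclobutyl member, a gap of 2.0 kcal/mol with the 2-fluorophenyl member as the lower. The barriers move by +1.7 kcal/mol for the 2-fluorophenyl member and by +1.8 kcal/mol for the cyclobutyl member between the gas phase and the conductor-like model of acetonitrile; with its sign, as the cyclobutyl member's barrier less the 2-fluorophenyl member's, the gap reads +1.9 kcal/mol and then +2.0 kcal/mol: a move of 0.1 kcal/mol. With 436 pairs of 356 reactions of this class counted, the sizes of the moves have these medians: 2.2 kcal/mol for a barrier, 0.7 kcal/mol for a gap; for eight of ten gaps the move is 1.1 kcal/mol or less; where the gap is called in the gas phase, in 297 pairs, the order holds in the conductor-like model of acetonitrile in 252, turns in none and is too close to call in 45; this pair is one of those counted. As for a further pair of this class, the gap in the gas phase stands for the gap in the conductor-like model of acetonitrile, give or take 1.1 kcal/mol in eight cases of ten; against a gap's 0.7 kcal/mol, a barrier's own median move is 2.2 kcal/mol: twice as much or more; these numbers leave aside how near the continuum model comes to the truth. Worked on this pair: a move of 0.1 kcal/mol, within the allowance of 1.1 kcal/mol; the order of the two holds, with the 2-fluorophenyl member the lower in the gas phase as in the conductor-like model of acetonitrile.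

How often such an estimate holds was counted on some computed cases of the class; for further cases it may hold less often.

A basis as small as def2-SVP describes oxidised sulfur poorly. The gas-phase barriers are better taken from ωB97M-V/def2-TZVP, which on the same geometries gives 17.5 kcal/mol for the 2-fluorophenyl member and 18.2 kcal/mol for the cyclobutyl member. By those values the two barriers are too close to rank. In acetonitrile, by the same solvent shifts as above, they become 19.2 kcal/mol for the 2-fluorophenyl member and 20.0 kcal/mol for the cyclobutyl member, so there the two barriers are too close to rank.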